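What could the forecaster see, and what not? It saw the drawn structures, the list of bonds that change, and what was asked. It saw no number of the calculation.

What do the structures show? The reactant is `[H]/N=[C:8](\[C:6](=C)C)[CH2:2][CH:9]=O`. C8 is the imine carbon, and it is bonded to C6 on one side and to the methylene carbon C2 on the other. C2 is bonded to the formyl carbon C9. C6 bears a methyl group and a terminal methylene group. The products are `N=[C:8]=[CH2:2]` and `C=[C:6](C)[CH:9]=O`. Set side by side, the drawings say that C6-C9 forms, that C2-C9 breaks and that C8-C6 breaks. In the products C9 sits on C6, while C2 and C8 stay bonded to each other in the small fragment. The reacting atoms C2, C8, C6 and C9 make up a ring of four atoms at the transition state.

How high did the forecaster think the barrier would be? The forecaster reasoned that handing a carbon group across a four-centre array while another carbon-carbon bond lets go would be geometrically and orbitally awkward. It expected the nitrogen lone pair and the growing cumulated system to give only some relief. The forecaster thought that the carbonyl on C9 would help that carbon as a migrating centre by spreading charge.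

Where did it place the transition state? The forecaster argued that two sigma bonds break while only one forms, and it reasoned that the reactant gives up a whole carbon-carbon bond. It therefore expected a saddle point on the product side. Both C2-C9 and C6-C9 should then be well stretched, and the forming bond was expected to be the longer of the two.

The RGD1 data set gives the saddle point and the energies: electronic energies at B3LYP-D3/TZVP in the gas phase, each side as the set optimised it, each molecule on its own. Ours, on the set's geometries, are the bond orders (Wiberg, IAO basis) and the IAO charges, at B3LYP-D3(BJ)/def2-SVP. The set assigned the saddle point to this reaction with a trained classifier, and it reports no path followed from it at a DFT level.

What does the forming bond look like at the saddle point? The optimised structure has C6-C9 measuring 1.77 Å at the transition state, which goes with a C6-C9 bond order of 0.64. On that distance: the forecast of 2.25 Å for C6-C9 was 0.48 Å too long.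

And the bond that holds the formyl carbon to C2? Here the geometry shows C2-C9 measuring 1.61 Å, and our analysis assigns it a C2-C9 bond order of 0.81. The forecast of 2.15 Å for C2-C9 was 0.54 Å too long.

What of the third bond in the ring? For the backbone bond the calculation finds C8-C6 measuring 2.13 Å and a C8-C6 bond order of 0.29. Set against the other breaking bond, C8-C6 at the transition state, 2.13 Å, is longer than C2-C9, 1.61 Å. The fourth side of the ring, which stays bonded in both drawings, has a C2-C8 bond order of 1.11 at the transition state.

How far has each bond come? In shares of the change in bond order, C6-C9 has made 62% of its change in bond order, and C2-C9 has made 18% of its change in bond order. For the backbone bond, C8-C6 has made 71% of its change in bond order. C6-C9 is further along than C2-C9 at the transition state. Over all three, the three forming and breaking bonds have made 50% of their change in bond order on average at the transition state. As to the position of the saddle point, the blind forecast that the transition state would be late does not hold: the saddle point is central.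

What do the energies say? Between the two sides the data set has a 23.1 kcal/mol reaction energy. For the way back it has a reverse barrier of 57.1 kcal/mol above the separate products. In the forward direction there is a barrier above the reactant that comes to 80.2 kcal/mol. For this height, the blind forecast of 58.0 kcal/mol for the barrier was 22.2 kcal/mol too low.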